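Which groups sit at the reacting atoms? In `c1coc([C:6](/[CH:7]=[CH:1]\[CH:4]=[CH2:9])=[O:8])n1>>c1coc([C:6]2=[CH:7][CH:1]=[CH:4][CH2:9][O:8]2)n1`, C6 is a ketone carbon. It carries O8 as its carbonyl oxygen, and its other two bonds run to C7 of an open chain and to an oxazole ring, attached through the ring carbon that lies between the oxygen and the nitrogen of that ring. The oxazole ring takes part in none of the bonds that change. The step drawn here, read from left to right, is a 6 pi electrocyclic ring closure.

What makes up the chain? Four carbons run on from C6: C7 and C1 share a double bond, C1 and C4 a single bond, and C4 and C9 a second double bond. C7, C1 and C4 each bear one hydrogen, and C9 is a methylene end with two hydrogens. The chain bears no other substituent. As drawn, C6 and C4 lie on the same side of the C1-C7 double bond. The run O8, C6, C7, C1, C4, C9 thus has three double bonds alternating with two single bonds, with O8 and C9 at its two ends.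

Which bonds change? C9-O8 forms, joining the methylene end to the carbonyl oxygen, and no bond breaks. C6-O8 drops to a single bond, as do C1-C7 and C9-C4. C7-C6 rises to a double bond, and so does C4-C1. No hydrogen moves.

What is new in the product? It has a six-membered ring with one oxygen, closed by C9-O8. O8 now bears two carbons, C9 is a ring methylene, and C6, still carrying the oxazole ring, is a ring carbon with a double bond to C7.

On geometries from B3LYP-D3(BJ)/def2-SVP throughout: electronic energies in the gas phase, with barriers from the reactant at its lowest located minimum. This step's barrier is 21.8 kcal/mol at B3LYP-D3(BJ)/def2-SVP and 22.8 kcal/mol at ωB97M-V/def2-TZVP: it moves by +1.0 kcal/mol. Eight of ten of the 171 steps of its class computed alike show a move between +1.0 kcal/mol and +3.1 kcal/mol, with a median of +1.8 kcal/mol: this step lies at the lower edge of that span. Add the class's median to a barrier at B3LYP-D3(BJ)/def2-SVP: in eight of ten or more of these steps the sum lay within 1.3 kcal/mol of the barrier at ωB97M-V/def2-TZVP; on a next step of the class allow for as much. Tried on this step: 23.6 kcal/mol expected, 22.8 kcal/mol found at ωB97M-V/def2-TZVP: off by 0.8 kcal/mol, inside the allowance.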